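`CC(=O)[C:9]#[N+:8][N-:3]C.C1C[C:6](=[O:5])CCO1`

Notes to self on one saddle point, read at several levels.

Start with the drawing. C9, N8 and N3 form a chain, with a formal plus charge on N8 and a formal minus charge on N3. An acetyl group sits on C9, and a methyl group sits on N3. The partner is a six-membered ring with one ring oxygen. Its carbonyl carbon C6 carries O5 and has a methylene group on each side.

The step as drawn: `CC(=O)[C:9]#[N+:8][N-:3]C.C1C[C:6](=[O:5])CCO1>>CC(=O)[C:9]1=[N:8][N:3](C)[C:6]2(CCOCC2)[O:5]1`

As drawn, from left to right, this step is a 1,3-dipolar cycloaddition of a nitrile imine to a carbonyl group.

Two bonds form, C9-O5 and N3-C6. The product therefore has a new five-membered ring of C9, N8, N3, C6 and O5, and C6 becomes a spiro centre shared with the six-membered ring. In the drawing, O5-C6 drops to a single bond and the triple bond C9-N8 drops to a double bond.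

The saddle point and the minima on both sides were optimised at B3LYP-D3(BJ)/def2-SVP, and every other level here is a single point on those geometries. At the saddle point the reacting atoms form a ring of five atoms.

Open questions: how high is the barrier at the geometry's own level, what do the other levels give, and how large is each shift?

What follows is electronic energy at B3LYP-D3(BJ)/def2-SVP in the gas phase, with each barrier counted from the separated molecules, wherever nothing else is named. The geometry's own level yields a barrier of 2.1 kcal/mol in electronic energy above the separated molecules at B3LYP-D3(BJ)/def2-SVP in the gas phase.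

The single point with the second basis set comes to a barrier of 6.9 kcal/mol in electronic energy above the separated molecules at B3LYP-D3(BJ)/def2-TZVP//B3LYP-D3(BJ)/def2-SVP in the gas phase. A second functional on the first basis set yields a barrier of 4.9 kcal/mol in electronic energy above the separated molecules at ωB97X-D/def2-SVP//B3LYP-D3(BJ)/def2-SVP in the gas phase. That same functional on the second basis set yields a barrier of 9.6 kcal/mol in electronic energy above the separated molecules at ωB97X-D/def2-TZVP//B3LYP-D3(BJ)/def2-SVP in the gas phase. The remaining single point, with a third functional, shows a barrier of 9.2 kcal/mol in electronic energy above the separated molecules at M06-2X/def2-TZVP//B3LYP-D3(BJ)/def2-SVP in the gas phase.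

Now the whole step, from reactants to product. The calculation finds a -51.4 kcal/mol reaction energy in electronic energy between the separate, relaxed molecules of the two sides at B3LYP-D3(BJ)/def2-SVP in the gas phase. The single points, in the same order, supply a -43.7 kcal/mol reaction energy in electronic energy between the separate, relaxed molecules of the two sides at B3LYP-D3(BJ)/def2-TZVP//B3LYP-D3(BJ)/def2-SVP in the gas phase and a -59.3 kcal/mol reaction energy in electronic energy between the separate, relaxed molecules of the two sides at ωB97X-D/def2-SVP//B3LYP-D3(BJ)/def2-SVP in the gas phase. The remaining two are a -52.0 kcal/mol reaction energy in electronic energy between the separate, relaxed molecules of the two sides at ωB97X-D/def2-TZVP//B3LYP-D3(BJ)/def2-SVP in the gas phase and a -54.2 kcal/mol reaction energy in electronic energy between the separate, relaxed molecules of the two sides at M06-2X/def2-TZVP//B3LYP-D3(BJ)/def2-SVP in the gas phase.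

Back to the barrier, with each single point set against the geometry's own level. Taking the levels in the same order, from B3LYP-D3(BJ)/def2-SVP to B3LYP-D3(BJ)/def2-TZVP//B3LYP-D3(BJ)/def2-SVP the barrier, counted from the separated molecules, rises by 4.8 kcal/mol; both barriers are in electronic energy in the gas phase. For the second functional on the first basis set, from B3LYP-D3(BJ)/def2-SVP to ωB97X-D/def2-SVP//B3LYP-D3(BJ)/def2-SVP the barrier, counted from the separated molecules, rises by 2.8 kcal/mol; both barriers are in electronic energy in the gas phase. On the second basis set, from B3LYP-D3(BJ)/def2-SVP to ωB97X-D/def2-TZVP//B3LYP-D3(BJ)/def2-SVP the barrier, counted from the separated molecules, rises by 7.5 kcal/mol; both barriers are in electronic energy in the gas phase. And for the third functional, from B3LYP-D3(BJ)/def2-SVP to M06-2X/def2-TZVP//B3LYP-D3(BJ)/def2-SVP the barrier, counted from the separated molecules, rises by 7.1 kcal/mol; both barriers are in electronic energy in the gas phase.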